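The forecaster had the two drawn structures, the list of bonds that change, and the name of the method and medium; it had no geometry of the saddle point, no energy and no bond order. The reaction is `[H]/N=[C:7]1\[N:8](O)[C@:3]1(N)[CH:9]=C>>[H]/N=[C:7]([CH:9]=C)\[C:3](N)=[N:8]\O`. In the reactant `[H]/N=[C:7]1\[N:8](O)[C@:3]1(N)[CH:9]=C`, C7, N8 and C3 make up a three-membered ring. C7 carries an exocyclic imine nitrogen, N8 carries a hydroxyl group, and C3 carries an amino group and, through C9, a vinyl group. In the product `[H]/N=[C:7]([CH:9]=C)\[C:3](N)=[N:8]\O` the ring is gone. C7-N8 breaks, C3-C9 breaks, C7-C9 forms, and C3-N8 rises to a double bond. The vinyl group stands on C7 in the product, and the four reacting atoms form a ring of four at the transition state.

The forecaster reasoned that the shift of the vinyl group and the opening of the ring would be coupled in one transition state, with C9 expected to bridge C3 and C7. It thought that opening the small ring would ease the step. The forecaster argued that the amino group on C3 would push electron density toward the new double bond to N8 and would thereby help the ring bond at C7 to part. In the forecaster's view the imine would make C7 a good receiving site for the migrating carbon, and the vinyl pi system would stabilise the bridged arrangement. The product was expected to be the more stable side, since the forecaster pictured an extended conjugated chain in it. The forecaster concluded that the transition state should be central. It expected C3-C9 to be stretched but not broken there, and it expected C7-N8 to be clearly elongated. The forecaster judged that the barrier should be neither small nor prohibitive, since three bonds would change at once while the ring opening and the amino push should keep it down.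

The geometry comes before the energies. The saddle point shows lengths of 1.76 Å for C3-C9 and 2.35 Å for C7-N8 and 1.88 Å for C7-C9 at the transition state. For what these lengths mean electronically, by bond order is meant the Wiberg bond order in the IAO basis, by charge the IAO charge, at B3LYP-D3(BJ)/def2-SVP on the data set's geometries. The calculation gives a C3-C9 bond order of 0.55 at the transition state, a C7-N8 bond order of 0.24 and a C7-C9 bond order of 0.44. Next to them the ring bond that remains shows a C3-N8 bond order of 1.22. On how far each of the three has come: C3-C9 has made 46% of its change in bond order, C7-N8 has made 79% of its change in bond order, and C7-C9 has made 41% of its change in bond order. Between the two bonds of the migrating carbon, C3-C9 and C7-C9 are about equally far along at the transition state. As an average, the three forming and breaking bonds have made 56% of their change in bond order on average at the transition state. The charges the calculation gives are C3 with a charge of 0.26 e and N8 with a charge of -0.32 e.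

On the energies a convention is needed: what follows is electronic energy at B3LYP-D3/TZVP in the gas phase wherever nothing else is named, with each barrier counted from the reactant as the data set optimised it on its own. The energies are the RGD1 data set's own, at B3LYP-D3/TZVP; the set assigned the saddle point to this reaction with a trained classifier and reports no path followed from it at a DFT level; bond orders and charges are ours, at B3LYP-D3(BJ)/def2-SVP on the data set's geometries. The data set lists this step in the opposite direction: the side told here as the reactant is the one that it lists as the product, and the barrier told here is counted from the data set's own energies of the saddle point and of that side. The calculation gives a 57.7 kcal/mol barrier in electronic energy at B3LYP-D3/TZVP in the gas phase (above the reactant as the data set optimised it on its own). Between the two sides it gives a reaction energy of -42.3 kcal/mol in electronic energy at B3LYP-D3/TZVP in the gas phase (between the molecules of the two sides, each as the data set optimised it on its own). For the way back the calculation gives a 100.0 kcal/mol reverse barrier in electronic energy at B3LYP-D3/TZVP in the gas phase (above the product as the data set optimised it on its own).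

The verdicts can now be taken item by item. On the position of the saddle point: the blind forecast that the transition state would be central holds: the saddle point is central. On the bond of the migrating carbon to C3: the blind forecast of 1.95 Å for C3-C9 at the transition state came out 0.19 Å too long. On the ring bond: the forecast of 2.05 Å for C7-N8 came out 0.30 Å too short. On the height of the barrier: the blind forecast of 30.0 kcal/mol for the barrier in electronic energy at B3LYP-D3/TZVP in the gas phase (above the reactant as the data set optimised it on its own) came out 27.7 kcal/mol too low.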